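Start with what the forecaster had on its desk: the structures and the list of bonds that change, with not one number from the calculation. What did it lack? Every energy and every length at the transition state. You get the same view:

`C1(=O)[C@@H](c2ccccc2N1)[C@@H](/[CH:7]=[C:8](\c1ccccc1)[O:5][CH2:3][CH:6]=[CH2:4])c1cccc(Cl)c1>>c1ccc(Cl)cc1[C@H]([C@@H:7]([C:8](c1ccccc1)=[O:5])[CH2:4][CH:6]=[CH2:3])[C@H]1C(Nc2c1cccc2)=O`

What happens here is a Claisen shift of an allyl enol ether.

Read the labels with care. In the reactant, O5 links C8 to C3, the end of the allyl group. C8 carries the phenyl ring and a double bond to C7. C7 bears the carbon that holds the chlorophenyl ring and the ring with the amide. Which bonds must change? C3-O5 breaks and C4-C7 forms. C8-C7 becomes a single bond, and O5-C8 becomes double. C6-C3 becomes a double bond, and C4-C6 becomes a single bond.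

How high should the barrier be? The forecaster reasoned that the phenyl group on C8 would stabilise a polarised structure. It pictured enolate character on the O5-C8-C7 unit and cationic character on the allyl unit. That phenyl group should lower the barrier below that of the parent reaction. The forecaster thought the same effect would loosen the transition state toward dissociative character. What about the group on C7? The forecaster expected that secondary alkyl group to slow bond formation somewhat. It also reasoned that the group would make C7 a more electron-rich terminus. Weak contacts between the aromatic rings might offset the penalty, the forecaster argued. And the lengths? The forecaster expected C3-O5 to stretch slightly beyond its value in the parent reaction. It expected C4-C7 to be long at the saddle point, given the substituted C7 and the dissociative character.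

Now to the calculation. A neural network potential named OrbMol v2 provided structures and energies. Values are gas-phase electronic energy, measured from the reactant-side minimum, unless noted.

So how high is it? The climb comes out as a 30.2 kcal/mol barrier. The blind guess of 26.0 kcal/mol for the barrier lay 4.2 kcal/mol too low. The step as a whole comes to a -19.1 kcal/mol reaction energy, between the minima at either end. A single initial conformer underlies the barrier.

Now look inside the transition state. GFN2-xTB supplied the bond orders, of Wiberg's kind. What about the bonds next to the two reacting ones? Around O5 you find a bond order of 1.41 for C8-C7 at the saddle and a bond order of 1.35 for O5-C8. In the allyl part you find a bond order of 1.37 for C6-C3 and a bond order of 1.53 for C4-C6.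

Next, the bond that breaks. The saddle point shows a bond order of 0.46 for C3-O5. For its length, compare C3-O5 at 1.43 Å in the path's first minimum with C3-O5 of length 1.88 Å at the saddle. The guess of 2.02 Å for C3-O5 came out 0.14 Å too long.

And the bond that forms? The same structure has a bond order of 0.35 for C4-C7. Set C4-C7 at 1.54 Å at the end of the path beside C4-C7 measuring 2.20 Å in the transition state. The forecast of 2.35 Å for C4-C7 ended up 0.15 Å too long. The potential was trained to match ωB97M-V with def2-TZVPD. To agree with DFT on like steps, the energy of the saddle point was lowered by three tenths of a kcal/mol.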